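Student: How high is the barrier when `C=CNCN=C` splits into `C=N` and `C=CN=C`, and what does the transition state look like?

Tutor: Let us begin with what a forecaster thought who saw only the drawn structures. The forecaster pictured a rearrangement through four centres. It reasoned that a carbon-only shift of this kind would be very costly. The forecaster argued that the lone pairs on both nitrogens should soften the process. It thought that the vinyl group should help as well, in the mistaken belief that positive character on the migrating carbon could spread onto the terminal methylene; the migrating carbon is vinylic, not allylic, so there is no such resonance. Against this, the forecaster judged that cutting a carbon-nitrogen single bond at a saturated carbon would be expensive, and that giving up the enamine conjugation would add to the cost. For the geometry, it assumed that both partial bonds at the migrating carbon would be stretched beyond ordinary single-bond lengths. The forecaster expected the breaking enamine bond to resist lengthening, so it guessed that bond to be the shorter of the two. With making and breaking in rough balance, the forecaster concluded that the transition state would be central.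

Now read the labelled reaction for yourself: `C=[N:9][CH2:2][NH:8][CH:7]=C>>[NH:8]=[CH2:2].C=[N:9][CH:7]=C`. C7 is the vinyl carbon, N8 the amine nitrogen, C2 the methylene between the nitrogens, and N9 the imine nitrogen. C7-N9 forms, while N8-C7 breaks and C2-N9 breaks. C2-N8 rises to a double bond. The reacting atoms C2, N9, C7 and N8 make up a ring of four atoms at the transition state.

Take the geometry next, starting with the new bond. The optimised saddle point has a C7-N9 distance of 1.56 Å at the transition state, against a C7-N9 distance of 1.40 Å at the product end of the path. On this distance, the blind forecast of 1.95 Å for C7-N9 at the transition state is 0.39 Å longer than the calculated value. The enamine bond starts from an N8-C7 distance of 1.39 Å at the reactant end of the path, and the calculation finds an N8-C7 distance of 1.82 Å at the transition state. The forecast of 1.90 Å for N8-C7 is 0.08 Å longer than the calculated value and counts as a hit. But the guess that N8-C7 would be the shorter of the two partial bonds does not hold: it is longer than C7-N9. The bond between the methylene and the imine nitrogen shows a C2-N9 distance of 1.46 Å at the reactant end of the path and a C2-N9 distance of 1.50 Å at the transition state.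

How far has each bond come? A word on definitions: bond orders are Wiberg bond orders in the IAO basis and charges are IAO charges. In the calculation, C7-N9 stands at 71% of its change in bond order at the transition state, and N8-C7 stands at 52% of its change in bond order. For the bond at the methylene, C2-N9 stands at 10% of its change in bond order. Over the set, the three forming and breaking bonds have made 44% of their change in bond order on average. As to where the saddle point lies on the path, the blind forecast that the transition state would be central holds: this is a central transition state.

That leaves the energy you asked about. The convention is this: unless something else is named, an energy here is an electronic energy at B3LYP-D3(BJ)/def2-SVP in the gas phase, and a barrier is counted from the minimum at the reactant end of the path. The products lie at a reaction energy of 21.0 kcal/mol in electronic energy between the minima at the two ends of the path at B3LYP-D3(BJ)/def2-SVP in the gas phase. Two other functionals were tried on the same geometries, one giving a barrier in electronic energy above the minimum at the reactant end of the path at M06-2X/def2-TZVP//B3LYP-D3(BJ)/def2-SVP in the gas phase that comes to 70.7 kcal/mol. The other yields a barrier in electronic energy above the minimum at the reactant end of the path at ωB97M-V/def2-TZVP//B3LYP-D3(BJ)/def2-SVP in the gas phase that comes to 70.8 kcal/mol. The climb from `C=CNCN=C` to the four-membered saddle point is a barrier in electronic energy above the minimum at the reactant end of the path at B3LYP-D3(BJ)/def2-SVP in the gas phase that comes to 70.9 kcal/mol. Against that number, the blind forecast of 48.0 kcal/mol for the barrier in electronic energy above the minimum at the reactant end of the path at B3LYP-D3(BJ)/def2-SVP in the gas phase lies 22.9 kcal/mol under the calculated value.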